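Start with what the drawings allow, and claim nothing beyond them. The acetoxymethyl member is drawn as `[CH2:5]=[N+:6]=[N-:3].CC(=O)OC[C:4]1=[CH:7]CCCC1>>CC(=O)OC[C@@:4]12CCCC[C@@H:7]1[N:3]=[N:6][CH2:5]2`. The 1,3-dioxolan-2-yl member is drawn as `[CH2:5]=[N+:6]=[N-:3].C1CC[C:4](C2OCCO2)=[CH:7]C1>>C1CC[C@:4]2(C3OCCO3)[CH2:5][N:6]=[N:3][C@@H:7]2C1`. Both start from `[CH2:5]=[N+:6]=[N-:3]`, and both carry a six-membered carbon ring in the other partner. Two bonds form, C5-C4 and N3-C7, while C4-C7 and C5-N6 each drop to a single bond. The atoms C4, C5, N6, N3 and C7 close a ring of five atoms.

Where does the change sit? The varied group stands on C4 itself, an atom that gains a bond. C7, at the other end of the double bond, carries a hydrogen and stands next to that position. In the acetoxymethyl group, the carbon joined to C4 bears one oxygen. In the 1,3-dioxolan-2-yl group, the carbon joined to C4 bears two oxygens, both within a ring of its own.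

What has to be known? Does this swap touch the barrier at all? Does anything show at C5-C4, the bond made at the substituted carbon? Does anything show at N3-C7, one atom away? And where does each step end?

No number means anything until its terms are fixed: energies are given in electronic energy at ωB97M-V/def2-TZVP//B3LYP-D3(BJ)/def2-SVP in the gas phase and a barrier is counted from the separated molecules, unless something else is named. On the barrier, from the acetoxymethyl member to the 1,3-dioxolan-2-yl member the barrier in electronic energy above the separated molecules at ωB97M-V/def2-TZVP//B3LYP-D3(BJ)/def2-SVP in the gas phase goes down by 1.7 kcal/mol, from 20.3 kcal/mol to 18.6 kcal/mol.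

A barrier is one number, and a sceptic wants the transition states looked at bond by bond. For that, by bond order is meant the Wiberg bond order in the IAO basis, at B3LYP-D3(BJ)/def2-SVP. Which new bond has come further, C5-C4 or N3-C7? At the transition state of the acetoxymethyl member, C5-C4 and N3-C7 are about equally far along. Turning to the other group, at the transition state of the 1,3-dioxolan-2-yl member, C5-C4 and N3-C7 are about equally far along.

What happens when the two transition states are set side by side, distance by distance? The two members are about the same in the C5-C4 distance, the N3-C7 distance, the mean share of their change in bond order that the two forming bonds have made and the synchronicity, all at the transition state. And where on the path does the saddle point lie? The transition state is early in both members.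

Where does each step end, once the new ring is closed? The reaction energy in electronic energy between the separate, relaxed molecules of the two sides at ωB97M-V/def2-TZVP//B3LYP-D3(BJ)/def2-SVP in the gas phase for the acetoxymethyl member, -37.9 kcal/mol, and that for the 1,3-dioxolan-2-yl member, -38.7 kcal/mol, are about the same.

One check remains: how do the two barriers stand at the other level of theory? The barrier in electronic energy above the separated molecules at B3LYP-D3(BJ)/def2-SVP in the gas phase for the acetoxymethyl member, 16.4 kcal/mol, is higher than that for the 1,3-dioxolan-2-yl member, 14.3 kcal/mol.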